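Which bonds have to be made and broken in this reaction, and what barrier comes with it: `c1coc([C:5](COC/[CH:2]=[CH:7]/[CH:3]=[CH2:9])=[CH2:8])c1>>c1coc([C@:5]23COC[C@@H:2]2[CH:7]=[CH:3][CH2:9][CH2:8]3)c1`?

As drawn, from left to right, this step is an intramolecular Diels-Alder reaction.

Two bonds have to be made, C9-C8 and C2-C5, and no bond breaks outright. Three double bonds give up their second bond instead: C9-C3 drops to a single bond, C7-C2 drops to a single bond, and C8-C5 drops to a single bond. C3-C7 rises to a double bond.

Now look at the reactant, `[CH2:9]=[CH:3]/[CH:7]=[CH:2]/COC[C:5](=[CH2:8])c1ccco1`, which carries both reacting parts in one open chain. C2, C7, C3 and C9 make up the diene, with double bonds between C2 and C7 and between C3 and C9, and a single bond between C7 and C3. C9 is a methylene end. C2 bears one hydrogen and the tether. The second reacting part is the double bond between C5 and C8. C8 is again a methylene end. C5 bears no hydrogen: it carries the tether and a furan ring, attached through the ring carbon next to the furan oxygen. The tether runs from C5 through a methylene group, an ether oxygen and another methylene group to C2.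

The product, `[CH:3]1=[CH:7][C@H:2]2COC[C@:5]2(c2ccco2)[CH2:8][CH2:9]1`, has two new rings that share the C2-C5 bond. One is a six-membered carbon ring of C2, C7, C3, C9, C8 and C5, with its double bond at C3-C7. The other is a five-membered ring that holds the ether oxygen. C5 now bears four carbon substituents, one of them the furan ring, and C2 keeps its hydrogen. Both are drawn as stereocentres.

Geometries from B3LYP-D3(BJ)/def2-SVP; on them electronic energies in the gas phase, barriers from the reactant at its lowest located minimum. The barrier of this step: 21.7 kcal/mol at B3LYP-D3(BJ)/def2-SVP; 24.7 kcal/mol at B3LYP-D3(BJ)/def2-TZVP; the move, +3.0 kcal/mol. Among the 329 steps of its class computed alike the median move is +2.9 kcal/mol; between +1.6 kcal/mol and +4.2 kcal/mol lie eight of ten: this step lies inside that span. What to allow for on a next step of this class computed alike: 1.3 kcal/mol around the barrier at B3LYP-D3(BJ)/def2-SVP with the class's median added, as in eight of ten or more of these steps. For this step too the sum came within the allowance: 24.6 kcal/mol, 0.1 kcal/mol from its barrier at B3LYP-D3(BJ)/def2-TZVP.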